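Question: in `C[CH:7](O)[N:9]=[C:2]=[O:6]>>C[C:7](O)=[N+:9]=[C-:2][OH:6]`, a hydrogen leaves carbon for the oxygen of the isocyanate group; is it the central carbon of that group whose charge changes most toward the negative on the way to the transition state?

Answer: the reactant `C[CH:7](O)[N:9]=[C:2]=[O:6]` holds a carbon with a methyl group, a hydroxyl group, a hydrogen and an isocyanate group. The product `C[C:7](O)=[N+:9]=[C-:2][OH:6]` has that hydrogen on the former isocyanate oxygen. C7-H7 breaks and O6-H7 forms, through a ring of five reacting atoms.

In e, and in the order reactant end of the path, transition state, product end, the named atoms bear these IAO charges, at B3LYP-D3(BJ)/def2-SVP: C2 0.49, 0.26, 0.04; O6 -0.36, -0.32, -0.37; H7 0.11, 0.10, 0.30; C7 0.23, 0.27, 0.40; N9 -0.34, -0.32, -0.34. C2 is the central carbon of the isocyanate group, drawn between a nitrogen and an oxygen, and the largest shift toward negative charge among the named atoms on the way to the transition state is C2's: 0.23 e. Summed without regard to sign, the charge on the named atoms is smaller at the transition state than at either end of the path. Most of the shift in charge on the named atoms comes after the transition state.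

Once more in the order reactant end of the path, transition state, product end, the bonds that change have these Wiberg orders (IAO basis, at B3LYP-D3(BJ)/def2-SVP): O6-H7 0.01, 0.44, 0.81; C7-H7 0.92, 0.39, 0.01; C2-O6 1.88, 1.61, 1.35; N9-C2 1.99, 1.74, 1.34; C7-N9 0.95, 1.17, 1.64. Over the bonds that form or break (O6-H7 and C7-H7), and not over those that only change their order, the synchronicity at the transition state comes to 0.97; at 1 all of them would have gone through the same share of their change in bond order. Both cumulated double bonds of the isocyanate group end at C2, and added up over the changing bonds that end at one atom, the Wiberg orders at the reactant end of the path, at the transition state and at the product end come to: C2 (C2-O6 and N9-C2): 3.87, 3.35, 2.69, at the transition state neither lowest nor highest by as much as 0.10. For the passage of H7 from the carbon to the isocyanate oxygen the calculation gives a barrier of 85.1 kcal/mol in electronic energy above the minimum at the reactant end of the path at ωB97M-V/def2-TZVP//B3LYP-D3(BJ)/def2-SVP in the gas phase.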